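For the step `c1ccc([C:7]#[N+:2][N-:1][C:8](c2ccco2)=[CH2:9])cc1>>c1ccc([C:7]2=[N:2][N:1]=[C:8](c3ccco3)[CH2:9]2)cc1`, which bonds change between which atoms, and how far does its barrier differ between two kinds of calculation on one set of geometries?

A phenyl ring sits on C7, and a furan ring sits on C8, joined through the ring carbon next to its oxygen. C9 is a methylene end, bearing two hydrogens and double-bonded to C8. As drawn, from left to right, this step is a 1,5-electrocyclisation of an N-vinyl nitrile imine.

The reactant `[CH2:9]=[C:8]([N-:1][N+:2]#[C:7]c1ccccc1)c1ccco1` holds an open chain of five atoms, C7, N2, N1, C8 and C9. C7 stands at one end of this chain and C9 at the other. C7 has two neighbours as drawn: a carbon of the phenyl ring and N2, to which it is joined by a triple bond. N2 carries a formal positive charge and N1 a formal negative charge, and neither nitrogen bears a hydrogen or any substituent outside the chain. N1 is joined by single bonds to N2 and to C8.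

The two ends of the chain meet: C7-C9 forms. C8-C9 drops to a single bond, N1-C8 rises to a double bond, and C7-N2 drops to a double bond. That makes one bond formed and no bond broken as drawn. No hydrogen moves, and the phenyl and furan rings are the same on both sides.

The product `c1ccc([C:7]2=[N:2][N:1]=[C:8](c3ccco3)[CH2:9]2)cc1` is new by its five-membered ring, which carries no formal charges. In it, C7 bears the phenyl ring, C8 bears the furan ring, and C9 is a ring methylene.

Gas phase, electronic energies, barriers from the reactant at its lowest located minimum; the geometries come from B3LYP-D3(BJ)/def2-SVP. This step's barrier is 16.3 kcal/mol at B3LYP-D3(BJ)/def2-SVP and 13.3 kcal/mol at ωB97M-V/def2-TZVP: it moves by -3.0 kcal/mol. For that change the class's median is -3.2 kcal/mol over 52 steps computed alike; eight of ten lie between -4.3 kcal/mol and -2.9 kcal/mol; this step lies inside that span. The barrier at B3LYP-D3(BJ)/def2-SVP with the class's median added came within 1.1 kcal/mol of the barrier at ωB97M-V/def2-TZVP in eight of ten or more of these steps: allow for as much on a next step of the class. For this step too the sum came within the allowance: 13.1 kcal/mol, 0.2 kcal/mol from its barrier at ωB97M-V/def2-TZVP; taken as it is, the barrier at B3LYP-D3(BJ)/def2-SVP misses that at ωB97M-V/def2-TZVP by 3.0 kcal/mol; this step is itself among the 52 steps counted.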